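`C[Se@:5](=[O:6])[CH2:3][CH2:1]c1ccncc1`

H1-O6 forms, H1-C1 breaks and C3-Se5 breaks in `C[Se@:5](=[O:6])[CH2:3][CH2:1]c1ccncc1>>C[Se:5][OH:6].c1cc([CH:1]=[CH2:3])ccn1`. The step drawn here, read from left to right, is a selenoxide syn elimination. On the left stands one molecule, `C[Se@:5](=[O:6])[CH2:3][CH2:1]c1ccncc1`. Its pyridine ring carries a two-carbon chain at the position opposite the ring nitrogen. C1 is the chain carbon attached to the ring; it bears two hydrogens, and H1 is the one that moves. C3 is the methylene carbon at the other end of the chain, bound to the selenium atom Se5. Se5 also carries a methyl group and is drawn as a stereocentre, with O6 attached by a double bond. On the right stand two molecules. One is `C[Se:5][OH:6]`, in which O6 is a hydroxyl oxygen, attached to Se5 by a single bond. The other is `[CH2:3]=[CH:1]c1ccncc1`, a vinylpyridine. H1-C1 breaks, and the new bond H1-O6 gives O6 its hydrogen. C3-Se5 breaks, which parts the selenium fragment from the carbon chain. C1-C3 rises to a double bond, and C3 becomes the terminal methylene of the vinyl group. Se5 is no stereocentre on the right. In this class one molecule becomes two; energies, geometries and harmonic frequencies alike come from B3LYP-D3(BJ)/def2-SVP, gas phase; the two reaction energies told here are taken between the separate, relaxed molecules of the two sides, as the product side's energy less the reactant side's. The electronic reaction energy of this step, 1.7 kcal/mol, becomes -0.5 kcal/mol with zero-point energy: the correction amounts to -2.2 kcal/mol. The correction is a change in zero-point energy, the energy that every vibration keeps even at absolute zero: where one molecule splits, some of its vibrations turn into translation and rotation of the two parts, which takes from the product side's zero-point energy. Class aside, over 8,144 computed steps in which one molecule becomes two, none larger than 24 non-hydrogen atoms, the correction has a median of -3.8 kcal/mol, and four in five lie between -5.0 kcal/mol and -2.4 kcal/mol; for any such step of a class not counted here: take 3.8 kcal/mol off its electronic reaction energy; margin 1.4 kcal/mol. In this class by itself 106 steps are counted: a median correction of -2.3 kcal/mol, with four in five from -2.7 kcal/mol to -1.9 kcal/mol; the step told here stands inside that range. Knowing the class sharpens the estimate: take 2.3 kcal/mol off the electronic reaction energy of a further step to reach the one with zero-point energy, margin 0.4 kcal/mol, as far as that range reaches from the median; the two margins come from how far the corrections scatter; the error of the level itself is in neither. This step by the coarser rule: -2.1 kcal/mol, against -0.5 kcal/mol from the calculation, a gap of 1.6 kcal/mol, outside that rule's margin of 1.4 kcal/mol. By the class's median, 1.7 kcal/mol less 2.3 kcal/mol, the estimate for this step is -0.6 kcal/mol: a gap of 0.1 kcal/mol to the computed -0.5 kcal/mol, inside the class's margin of 0.4 kcal/mol; on this step the class's rule is the closer of the two.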